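Student: How close can somebody come to the transition state of this hydrogen shift when only the drawn structures are at hand?

Let us begin with what the forecaster could see, and what stayed hidden. It had the reactant `N#C[C@@H]1[NH:2]C[CH2:7]1` and the product `N#C[C@@H]1[NH2+:2]C[CH-:7]1`, the list of bonds that change, and the method that would be used. It saw no energy, no length and no charge from the calculation.

The drawing itself tells a good deal. The reactant is a ring of four atoms, one of them the nitrogen N2, which carries one hydrogen. The cyano group stands on the ring carbon that lies between N2 and C7. In the step, C7-H7 breaks and N2-H7 forms. The product is drawn with a positive formal charge on N2 and a negative formal charge on C7. N2 and C7 are not bonded to each other, so the hydrogen has to pass between two atoms that face each other in the ring. The reacting atoms close a ring of four atoms at the transition state.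

Now the reasoning. The forecaster reasoned that the cyano group could not take up the negative charge growing on C7, since it is attached to the neighbouring carbon. It thought that only a weak help through the bond framework would remain. The forecaster argued that putting a second hydrogen on N2 with no counter-ion at hand should be costly. It also expected the hydrogen to travel through a sharply bent arrangement of carbon, hydrogen and nitrogen, which should add to the cost. From all this the forecaster concluded that the barrier should be very high. It expected a transition state that looks like the charge-separated product. The bond from carbon to hydrogen should then be much stretched, and the bond from nitrogen to hydrogen should be close to complete.

Next comes the calculation, and geometry is the place to start. The hydrogen starts with C7-H7 at 1.10 Å at the reactant end of the path. At the saddle point the calculation gives lengths of 1.19 Å for N2-H7 and 1.66 Å for C7-H7 at the transition state. The journey ends with N2-H7 at 1.02 Å at the product end of the path.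

How far have the bonds changed by then? A word on definitions is needed here: the charges are IAO charges and the bond orders are of Wiberg's kind, in the IAO basis, at B3LYP-D3(BJ)/def2-SVP. By that count, on average the two forming and breaking bonds stand at 66% of their change in bond order at the transition state. As for the course of the transfer, the path has a single stage, and along the path C7-H7 and N2-H7 change together.

The charges tell where the electrons go. For the carbon the calculation gives a charge of -0.24 e on C7 at the reactant end of the path and then a charge of -0.46 e on C7 at the transition state. For the nitrogen it gives a charge of -0.40 e on N2 at the reactant end of the path and then a charge of -0.28 e on N2 at the transition state.

Only now do we need energies, and their convention comes with them: energies are given in electronic energy at ωB97M-V/def2-TZVP//B3LYP-D3(BJ)/def2-SVP in the gas phase, unless something else is named, and a barrier is counted from the minimum at the reactant end of the path. The calculation gives a barrier of 79.6 kcal/mol in electronic energy above the minimum at the reactant end of the path at ωB97M-V/def2-TZVP//B3LYP-D3(BJ)/def2-SVP in the gas phase. For the whole step it gives a reaction energy of 69.1 kcal/mol in electronic energy between the minima at the two ends of the path at ωB97M-V/def2-TZVP//B3LYP-D3(BJ)/def2-SVP in the gas phase.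

That leaves the guesses, one at a time. On the height of the climb, the blind forecast of 78.0 kcal/mol for the barrier in electronic energy above the minimum at the reactant end of the path at ωB97M-V/def2-TZVP//B3LYP-D3(BJ)/def2-SVP in the gas phase came out 1.6 kcal/mol too low, which counts as a hit. On the place of the saddle point along the path, the blind forecast that the transition state would be late holds: the transition state is late. On the bond that is being made, the blind forecast of 1.27 Å for N2-H7 at the transition state came out 0.08 Å too long, which counts as a hit. On the bond that is being given up, the forecast of 1.50 Å for C7-H7 came out 0.16 Å too short.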